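`N#C[C:5]([CH:2]=[CH2:8])=[CH2:4].C=CC(=O)[CH:1]=[CH2:3]`

Six atoms carry every change in this step: C1, C3, C8, C2, C5 and C4, which form a ring of six at the saddle point, in an exo shape, with the carbonyl group s-cis to the reacting double bond beside it. The diene `[CH2:8]=[CH:2][C:5](=[CH2:4])C#N` holds a cyano group on C5. The partner `C=CC(=O)[CH:1]=[CH2:3]` offers one of its two vinyl groups, C1 and C3, and C1 is joined to the carbonyl carbon. C8-C3 forms and C4-C1 forms. C8-C2, C5-C4 and C3-C1 each drop to a single bond, while C2-C5 rises to a double bond. What comes out is the cyclohexene `C=CC(=O)[C@@H]1CCC=C(C#N)C1`.

How high is the saddle point, and in which kind of energy is that height to be quoted? A convention has to be fixed before any value means something: unless something else is named, an energy here is an electronic energy at ωB97M-V/def2-TZVP on geometries from B3LYP-D3(BJ)/def2-SVP in the gas phase, and a barrier is counted from the separated molecules.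

On that footing the calculation finds a barrier of 14.5 kcal/mol in electronic energy above the separated molecules at ωB97M-V/def2-TZVP//B3LYP-D3(BJ)/def2-SVP in the gas phase.

What does this bare value leave out? Zero-point energy is the vibrational energy that a molecule keeps even in its lowest vibrational state. With it included, the same saddle point shows a barrier of 16.4 kcal/mol in electronic energy with zero-point energy above the separated molecules at ωB97M-V/def2-TZVP//B3LYP-D3(BJ)/def2-SVP in the gas phase.

What do the thermal terms do next? In the computed frequencies, going from electronic energy to enthalpy at B3LYP-D3(BJ)/def2-SVP in the gas phase raises the barrier, counted from the separated molecules, by 1.1 kcal/mol. The result is a barrier of 15.6 kcal/mol in enthalpy above the separated molecules at ωB97M-V/def2-TZVP//B3LYP-D3(BJ)/def2-SVP in the gas phase.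

Then comes the step to free energy, and the question is how much it changes. As computed, going from electronic energy to free energy (harmonic, 1 atm) at B3LYP-D3(BJ)/def2-SVP in the gas phase raises the barrier, counted from the separated molecules, by 14.5 kcal/mol. The optimised structures and their frequencies yield a barrier of 29.0 kcal/mol in free energy (harmonic, 1 atm) above the separated molecules at ωB97M-V/def2-TZVP//B3LYP-D3(BJ)/def2-SVP in the gas phase.

Does the handling of the low modes matter? Treated the other way, the step has a barrier of 29.7 kcal/mol in free energy (low modes after Grimme, 1 atm) above the separated molecules at ωB97M-V/def2-TZVP//B3LYP-D3(BJ)/def2-SVP in the gas phase.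

Which standard state is meant? With harmonic modes and the other standard state, the height is a barrier of 27.1 kcal/mol in free energy (harmonic, 1 M) above the separated molecules at ωB97M-V/def2-TZVP//B3LYP-D3(BJ)/def2-SVP in the gas phase. With both choices changed, the same saddle point stands at a barrier of 27.8 kcal/mol in free energy (low modes after Grimme, 1 M) above the separated molecules at ωB97M-V/def2-TZVP//B3LYP-D3(BJ)/def2-SVP in the gas phase.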